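`C[C@:5]1(C(F)F)[CH2:6][C:8](=O)[O:2]1`

What becomes of C6-C8, C5-O2, C5-C6 and O2-C8 in `C[C@:5]1(C(F)F)[CH2:6][C:8](=O)[O:2]1>>C[C:5](C(F)F)=[CH2:6].O=[C:8]=[O:2]`?

As drawn, from left to right, this step is a loss of carbon dioxide from a beta-lactone ([2+2] cycloreversion to an alkene).

Which molecules stand on each side? The left side is one molecule, `C[C@]1(C(F)F)CC(=O)O1`, whose four-membered ring holds one oxygen atom and a carbonyl carbon. The right side is two molecules: the alkene `C=C(C)C(F)F` and carbon dioxide `O=C=O`.

Which bonds are gone on the right? C6-C8 breaks, and C5-O2 breaks. Each of the two molecules on the right takes two of the ring atoms.

Which bonds are new? No pair of atoms is joined on the right that stood apart on the left. C5-C6 rises to a double bond, that of the alkene, and O2-C8 rises to a double bond, one of the two in carbon dioxide.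

What sits at the reacting atoms? C5 bears a methyl group and a difluoromethyl group and is drawn as a stereocentre; the alkene has none. C6 is a methylene group and becomes the methylene end of the alkene. C8 bears the carbonyl oxygen, which becomes the other oxygen of carbon dioxide.

Energies, geometries and harmonic frequencies alike come from B3LYP-D3(BJ)/def2-SVP, gas phase; in this class one molecule becomes two; both reaction energies are differences between the separate, relaxed molecules of the two sides, product side less reactant side.

The correction of this step is -2.7 kcal/mol: its reaction energy is -7.5 kcal/mol in electronic energy and -10.2 kcal/mol with zero-point energy.

Zero-point energy is what vibrations hold even at absolute zero; where one molecule splits, some of its vibrations turn into translation and rotation of the two parts, which takes from the product side's zero-point energy.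

Over all 8,144 computed steps in which one molecule becomes two, whatever their class, none larger than 24 non-hydrogen atoms, the corrections centre on a median of -3.8 kcal/mol, with four in five between -5.0 kcal/mol and -2.4 kcal/mol; for a step whose class is not counted, that gives: electronic reaction energy less 3.8 kcal/mol, margin 1.4 kcal/mol.

For the 172 steps counted in this class alone the correction has a median of -2.6 kcal/mol and spans -3.2 kcal/mol to -2.3 kcal/mol in four cases of five; this step's own correction lies inside that range.

With the class known, take 2.6 kcal/mol off a further step's electronic reaction energy to get the one with zero-point energy, with a margin of 0.6 kcal/mol (how far that range reaches from its median); the margins told here describe the correction's spread, not the reaction energy's accuracy.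

Worked on this step, the rule by the count of molecules gives -11.3 kcal/mol; computed: -10.2 kcal/mol; 1.1 kcal/mol apart, inside the count's margin of 1.4 kcal/mol.

With the class's median instead, -7.5 kcal/mol less 2.6 kcal/mol makes -10.1 kcal/mol, 0.1 kcal/mol away from the computed -10.2 kcal/mol, inside the class's margin of 0.6 kcal/mol; the nearer estimate is the class's.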